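Drawn structures first: `c1c(C(=O)NCCN2CCN(CCC2)CCN)ccc(-[c:1]2[n:6][n:8][c:9](C)[n:5][n:10]2)c1.C1[C@H]2C[C@H]([CH:11]=[CH:3]2)C1>>C(CNC(=O)c1ccc(cc1)[C@@:1]12[C@H:11]3[C@H]4C[C@H](CC4)[C@H:3]3[C@:9]([N:5]=[N:10]1)(C)[N:8]=[N:6]2)N1CCCN(CCN)CC1`

As drawn, the step is a cycloaddition of an alkene to a tetrazine, as far as the bicycle that still holds nitrogen.

On the left stands the substrate, with a six-membered ring of four nitrogens and two carbons. C9 bears a methyl group and C1 bears an aryl ring with an amide para to the ring bond. The amide carries a chain to a seven-membered ring with two nitrogens, and an arm ending in an amine hangs off that ring. The other partner is the norbornene, whose double bond joins C11 and C3. Comparing the two sides of the drawing, C1-C11 and C9-C3 are the new bonds, and C11-C3 becomes single. In the product C1 and C9 are bridged by N5-N10 and by N6-N8, each a double bond.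

The questions for my notes are how high the barrier is and how long the forming bonds are at the saddle point. The forecaster was shown the drawings, the bonds that change, the method and the questions, but no number. The forecaster reasoned that the four ring nitrogens would lower the acceptor orbital of the substrate. It reasoned that the pre-bent alkene carbons would raise the alkene orbital. Those two effects should ease the step. Against that, the forecaster expected the flat ring to have to distort into a boat. It also reasoned that contact between the bound partners would be partly given up. The forecaster thought the long amine tail would be remote from the reacting centres and would hardly alter the step. It concluded with one figure for the barrier.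

For the geometry, the forecaster expected the two ends of the substrate to differ. It reasoned that the small methyl group on C9 would let that carbon pyramidalize easily. It expected the aryl ring on C1 to hinder approach. The forecaster also expected conjugation with that ring to keep C1 flatter. Bond formation should be further on at the methyl end, with C9-C3 shorter than C1-C11. It guessed one figure for each of the two lengths.

Now to the calculation. OrbMol v2 (a neural network potential) supplied both energies and geometries. The potential imitates ωB97M-V with def2-TZVPD. Energies and geometries both include a correction from a small network taught on like steps at the potential's target DFT level. Numbers mean gas-phase electronic energy, measured from the complex of both partners.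

The step needs a barrier of 14.7 kcal/mol. The blind forecast of 15.0 kcal/mol for the barrier lay 0.3 kcal/mol too high. For the energy of the whole step, the computation shows a -22.9 kcal/mol reaction energy from start to end of the path. The barrier counts from a single conformer and arrangement of the partners, and a lower one may exist.

Geometry next, with the ring bonds of the substrate taken up ahead of the forming bonds. GFN2-xTB yielded both the charges and the Wiberg bond orders. Around C1 the saddle point shows an N10-C1 bond order of 1.26 in the transition state and a C1-N6 bond order of 1.21. Around C9 the same structure has a C9-N5 bond order of 1.25 and a C9-N8 bond order of 1.22. The nitrogen-nitrogen bonds of the ring stand at an N5-N10 bond order of 1.51 and an N6-N8 bond order of 1.56. In the norbornene partner the computed structure has a C11-C3 bond order of 1.52. Between the partners, the substrate has taken up electron density at the transition state, and the norbornene has given up electron density at the saddle point.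

Now the forming bonds. On the aryl side the product has C1-C11 measuring 1.56 Å at the path's end. The saddle point has a C1-C11 bond order of 0.26 at the transition state and C1-C11 measuring 2.20 Å at the saddle point. The forecast of 2.29 Å for C1-C11 came out 0.09 Å too long.

On the methyl side the product has C9-C3 measuring 1.55 Å at the path's end. The saddle point has a C9-C3 bond order of 0.30 at the saddle point and C9-C3 measuring 2.15 Å at the transition state. The guess of 2.21 Å for C9-C3 ended up 0.06 Å too long.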